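Student: In `C=C[N+:6](N)([O-:5])[CH2:9]O>>C=C[N:6](N)[O:5][CH2:9]O`, what does the carbon do, and how high is the climb?

Tutor: Read the drawn structures before anything else. The reactant `C=C[N+:6](N)([O-:5])[CH2:9]O` has a four-coordinate nitrogen, N6, drawn with a formal positive charge. On N6 sit four groups: a vinyl group, an amino group, the oxygen O5 with its formal negative charge, and the methylene carbon C9. C9 itself bears a hydroxyl group. In the product `C=C[N:6](N)[O:5][CH2:9]O` the formal charges are gone, N6 has three neighbours, and C9 is attached to O5. Only two bonds differ between the two drawings. C9-N6 breaks. C9-O5 forms. N6 and O5 are bonded to each other on both sides, so the three reacting atoms make a three-membered ring at the saddle point.

What would one expect from that alone? A forecaster who saw only the structures reasoned that a saturated carbon shifting between two neighbouring atoms would get no help from a cyclic array of electrons, so the step should be costly. It thought that the hydroxyl group on C9 could donate into the bridging carbon as that carbon becomes short of electrons. It also argued that the amino and vinyl groups on N6 would share the lone pair developing on nitrogen, so the cost should be softened, but it was mistaken about the amino group, which is itself a lone-pair donor: only the vinyl group can share that pair by conjugation. For the geometry, the forecaster pictured a bridge in which both changing bonds would be stretched beyond the length of a formed bond. The forecaster reasoned that giving up the bond to nitrogen would relieve the charge on N6 and that the hydroxyl group would support C9 as it leaves, so the breaking should be further along than the forming.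

Now the picture at the saddle point. The calculation gives 2.02 Å for C9-N6 and 2.00 Å for C9-O5 at the transition state. On the breaking bond: the forecast of 2.05 Å for C9-N6 came out 0.03 Å too long, which counts as a hit. On the forming bond: the forecast of 2.00 Å for C9-O5 came out exactly right, which counts as a hit.

Lengths alone do not tell how far a bond has changed, and for that we need bond orders; the charges are IAO charges and the bond orders are of Wiberg's kind, in the IAO basis, at B3LYP-D3(BJ)/def2-SVP on the data set's geometries. The calculation gives a C9-N6 bond order of 0.30 at the transition state and a C9-O5 bond order of 0.34. On how far each has come: C9-N6 stands at 64% of its change in bond order, and C9-O5 stands at 29% of its change in bond order. On the two changing bonds compared: the blind forecast that C9-N6 would be further along than C9-O5 at the transition state holds: at the transition state, C9-O5 is less advanced than C9-N6. Averaged over both, the two forming and breaking bonds have made 47% of their change in bond order on average at the transition state, and this is a central transition state.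

Where does the charge sit in the triangle? The calculation finds a charge of 0.16 e on C9 at the transition state, beside a charge of 0.10 e on N6 and a charge of -0.63 e on O5.

Only now the energies, and a word on the convention: what follows is electronic energy at B3LYP-D3/TZVP in the gas phase wherever nothing else is named, with each barrier counted from the reactant as the data set optimised it on its own. Bond orders and charges are ours, at B3LYP-D3(BJ)/def2-SVP on the geometries of the RGD1 data set; the energies are that set's own, at B3LYP-D3/TZVP; the set assigned the saddle point to this reaction with a trained classifier, and it reports no path followed from it at a DFT level. The data set lists this step in the opposite direction: the side told here as the reactant is the one that it lists as the product, and the barrier told here is counted from the data set's own energies of the saddle point and of that side.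

For the climb to the three-membered saddle point the calculation gives a barrier of 51.8 kcal/mol in electronic energy at B3LYP-D3/TZVP in the gas phase (above the reactant as the data set optimised it on its own). On the barrier: the blind forecast of 34.0 kcal/mol for the barrier in electronic energy at B3LYP-D3/TZVP in the gas phase (above the reactant as the data set optimised it on its own) came out 17.8 kcal/mol too low.

How do the two sides compare? The calculation gives a reaction energy of -14.0 kcal/mol in electronic energy at B3LYP-D3/TZVP in the gas phase (between the molecules of the two sides, each as the data set optimised it on its own). For the way back it gives a reverse barrier of 65.9 kcal/mol in electronic energy at B3LYP-D3/TZVP in the gas phase (above the product as the data set optimised it on its own).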